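Which bonds change in `Clc1ccc([C:8]#[N+:4][S-:9])cc1.CO[C:2]#[C:7]C>>CO[c:2]1[s:9][n:4][c:8](-c2ccc(Cl)cc2)[c:7]1C`, and what barrier does the calculation give for this step? On the left, C8 of `[S-:9][N+:4]#[C:8]c1ccc(Cl)cc1` bears a phenyl ring with a chlorine atom para to C8. Its other neighbour is N4, which carries the formal positive charge and links C8 to the terminal sulfur S9, the seat of the formal negative charge. In `C[C:7]#[C:2]OC`, C2 bears a methoxy group through its oxygen and C7 bears a methyl group; these two carbons are joined by the triple bond, and neither carries a hydrogen. The step drawn here, read from left to right, is a 1,3-dipolar cycloaddition of a nitrile sulfide to an alkyne. The three atoms C8, N4 and S9 of the one molecule meet the two atoms C7 and C2 of the other. Two bonds form: C8-C7 joins the carbon bearing the aryl ring to the carbon bearing the methyl group, and S9-C2 joins the sulfur to the carbon bearing the methoxy group. The reaction as drawn pairs the ends in this one way, with the sulfur on the oxygen-bearing carbon. C8-N4 and C7-C2 are drawn as triple bonds on the left, and neither is triple on the right. The sulfur-nitrogen link stands in both drawings, and the methoxy, methyl and chlorophenyl groups keep their carbons. The product `CO[c:2]1[s:9][n:4][c:8](-c2ccc(Cl)cc2)[c:7]1C` holds a new five-membered isothiazole ring and carries no formal charge. Within that ring S9 now has N4 and C2 as neighbours, and C7 stands between C2 and C8. Both barriers are electronic energies in the gas phase, counted from the separated molecules, on geometries from B3LYP-D3(BJ)/def2-SVP. 15.9 kcal/mol at M06-2X/def2-TZVP, 13.5 kcal/mol at ωB97M-V/def2-TZVP: this step's barrier moves by -2.4 kcal/mol between the two. Over 322 steps of the class, computed alike, that change has a median of -1.8 kcal/mol; its middle eight tenths run from -2.5 kcal/mol to -1.2 kcal/mol: this step lies inside that span. In eight of ten or more of these steps the class's median, added to the barrier at M06-2X/def2-TZVP, gave the barrier at ωB97M-V/def2-TZVP to within 0.7 kcal/mol: on a next step of the class computed alike allow for that much. For this step the sum is 14.1 kcal/mol and the barrier at ωB97M-V/def2-TZVP 13.5 kcal/mol: 0.6 kcal/mol apart, within the allowance; with nothing added the two barriers lie 2.4 kcal/mol apart; the 322 steps counted do not include this step.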